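`Cl/[CH:3]=[CH:7]/[CH:5]=[CH2:1].N#C/[CH:4]=[CH:6]/C#N`

The question is what the group on C3 does to the barrier of a ring closure in which a diene adds to a dicyano alkene. In the chloro member the diene `[CH2:1]=[CH:5]/[CH:7]=[CH:3]/Cl` bears a chlorine on C3, and in the methyl member the diene `[CH2:1]=[CH:5]/[CH:7]=[CH:3]/C` bears a methyl group on that same carbon. The partner in both is `N#C/[CH:4]=[CH:6]/C#N`, with a cyano group on C4 and another on C6. C1 is the methylene end of the diene. Two bonds form, C1-C4 and C3-C6, and the ring that closes in the product has six atoms. In that ring C5-C7 rises to a double bond, while each of C1-C5, C7-C3 and C4-C6 drops to a single bond. The varied group sits directly on C3, an atom that gains a bond.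

The forecaster reasoned that with so electron-poor a partner the barrier would hang mainly on how electron-rich the diene was. It thought the methyl group would act as a mild donor and would raise the diene's highest occupied orbital. The forecaster judged that the chlorine would withdraw through its inductive pull more than its lone pairs would give back. The forecaster assumed that the two groups would count about equally in size at C3. The forecaster concluded that the methyl member would have the lower barrier and that a clear gap would separate the two members.

The level is ωB97M-V/def2-TZVP//B3LYP-D3(BJ)/def2-SVP in the gas phase and the energies are given in electronic energy, unless something else is named; a barrier is counted from the separated molecules. As to the direction of the effect, the blind forecast that the methyl member would have the lower barrier holds: the barrier in electronic energy above the separated molecules at ωB97M-V/def2-TZVP//B3LYP-D3(BJ)/def2-SVP in the gas phase for the methyl member, 14.6 kcal/mol, is lower than that for the chloro member, 16.8 kcal/mol. Set side by side, the barrier in electronic energy above the separated molecules at ωB97M-V/def2-TZVP//B3LYP-D3(BJ)/def2-SVP in the gas phase of the chloro member lies 2.2 kcal/mol above that of the methyl member. Now the size of the gap. The blind forecast of 2.0 kcal/mol for the gap by which the methyl member would lie below the other, both barriers taken in electronic energy above the separated molecules at ωB97M-V/def2-TZVP//B3LYP-D3(BJ)/def2-SVP in the gas phase, came out 0.2 kcal/mol too small, which counts as a hit.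

The bonds to ask about at the transition state are C3-C6, on the carbon with the varied group, and then C1-C4. By bond order is meant the Wiberg bond order in the IAO basis, at B3LYP-D3(BJ)/def2-SVP. The two members are about the same in the mean share of their change in bond order that the two forming bonds have made, the share of its change in bond order that C1-C4 has made, the share of its change in bond order that C3-C6 has made and the synchronicity, all at the transition state. As to the place on the path, the transition state is early in both members.

The step ends in `N#C[C@H]1[C@H](Cl)C=CC[C@@H]1C#N` for the chloro member and `C[C@H]1C=CC[C@@H](C#N)[C@@H]1C#N` for the methyl member. The reaction energy in electronic energy between the separate, relaxed molecules of the two sides at ωB97M-V/def2-TZVP//B3LYP-D3(BJ)/def2-SVP in the gas phase for the methyl member, -47.2 kcal/mol, is lower than that for the chloro member, -45.6 kcal/mol. For the geometry's own method, the barrier in electronic energy above the separated molecules at B3LYP-D3(BJ)/def2-SVP in the gas phase for the chloro member, 11.0 kcal/mol, is higher than that for the methyl member, 9.2 kcal/mol.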